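`O=[C:8]1[CH:9]=[C:4](c2ccccc2)[C@@H:5]1C(F)(F)F>>O=[C:8]=[CH:9]/[C:4](c1ccccc1)=[CH:5]\C(F)(F)F`

`COC[C@H:5]1[C:8](=O)[CH:9]=[C:4]1c1ccccc1>>COC/[CH:5]=[C:4](/c1ccccc1)[CH:9]=[C:8]=O`

As drawn, from left to right, either reaction is an electrocyclic ring opening of a cyclobutenone to a vinylketene.

The single change between the two structures is the group on C5: the trifluoromethyl member carries a trifluoromethyl group at this atom, and the methoxymethyl member carries a methoxymethyl group, bonded through its methylene carbon. Each reactant contains a four-membered ring of carbon atoms, running from C8 through C9, C4 and C5 and back to C8. C8 is the carbonyl carbon, and C9 bears one hydrogen and is joined to C4 by the ring double bond. C4 bears a phenyl group. C5 is the saturated ring carbon, a stereocentre with one hydrogen and the varied group. In both reactions one bond breaks, the ring bond C8-C5, and no bond forms. In the same step, C8-C9 rises to a double bond, C4-C5 rises to a double bond, and C9-C4 drops to a single bond. The varied group thus stands directly on a reacting atom, at one end of the breaking bond. Each product is an open-chain vinylketene. Its C8 carries the oxygen and is doubly bonded to C9, which is singly bonded to C4. C4 keeps the phenyl group and is doubly bonded to C5, which bears one hydrogen and the varied group.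

One set of geometries, from B3LYP-D3(BJ)/def2-SVP, serves both levels; for either member a barrier is the height above the reactant at its lowest located minimum; every barrier below is an electronic energy in the gas phase; two barriers that lie 1.0 kcal/mol or less apart count as too close to call.

The trifluoromethyl member's barrier stands at 25.3 kcal/mol and the methoxymethyl member's at 27.5 kcal/mol at B3LYP-D3(BJ)/def2-SVP: the two lie 2.2 kcal/mol apart, and the trifluoromethyl member has the lower barrier.

At ωB97M-V/def2-TZVP, the trifluoromethyl member has a barrier of 27.1 kcal/mol and the methoxymethyl member one of 29.2 kcal/mol, a gap of 2.1 kcal/mol with the trifluoromethyl member as the lower.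

Between B3LYP-D3(BJ)/def2-SVP and ωB97M-V/def2-TZVP the two barriers move by +1.8 kcal/mol (the trifluoromethyl member) and +1.7 kcal/mol (the methoxymethyl member); with its sign, as the methoxymethyl member's barrier less the trifluoromethyl member's, the gap reads +2.2 kcal/mol and then +2.1 kcal/mol: a move of 0.1 kcal/mol.

Among 350 counted pairs that 307 reactions of the class form, the median size of a barrier's move is 3.1 kcal/mol, that of a gap's move 0.5 kcal/mol; 0.9 kcal/mol or less holds for eight of ten gaps; of the 237 pairs whose gap is called at B3LYP-D3(BJ)/def2-SVP, the order is kept at ωB97M-V/def2-TZVP by 192, turned round by none and too close to call for 45; this pair is among those counted.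

When a further pair of the class is taken up, the gap at B3LYP-D3(BJ)/def2-SVP stands for the gap at ωB97M-V/def2-TZVP, give or take 0.9 kcal/mol in eight cases of ten; the barriers themselves move at least twice as far: 3.1 kcal/mol in the median against 0.5 kcal/mol; what is counted is how the change of level carries through a pair, not the error of either level.

This pair's own move of the gap, 0.1 kcal/mol, lies within the 0.9 kcal/mol of eight in ten; the pair's order holds: the trifluoromethyl member has the lower barrier at B3LYP-D3(BJ)/def2-SVP and at ωB97M-V/def2-TZVP.

How often such an estimate holds was counted on some computed cases of the class; for further cases it may hold less often.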